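What could the forecaster see, and what could it not? It had the two structures, the bonds that change, the level, the medium and the question, and it had no number of the calculation. You start from the same place, so here is the step as drawn: `C[N:9](C)Cc1c(F)c(F)c(F)c(F)c1F.C#C[CH2:1][Br:2]>>C#C[CH2:1][N+:9](C)(C)Cc1c(F)c(F)c(F)c(F)c1F.[Br-:2]`.

The step drawn here, read from left to right, is a Menshutkin reaction (an amine with an alkyl halide).

Partner A is `C[N:9](C)Cc1c(F)c(F)c(F)c(F)c1F`, which bears N9, and partner B is `C#C[CH2:1][Br:2]`, which bears C1 and Br2.

Read partner A outward from N9: that atom carries two methyl groups and a methylene, and the methylene leads to a benzene ring with five fluorine atoms. Read partner B outward from C1: that atom carries Br2 and one carbon of a terminal triple bond. Two bonds are at stake: N9-C1 forms and C1-Br2 breaks.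

What would someone reason from these drawings alone? The forecaster reasoned that the five fluorine atoms would draw electron density away through the methylene. It reasoned that this would make the lone pair on N9 less available and the attack slower. The forecaster thought that the triple bond beside C1 would stabilise the transition state. It expected the methylene at C1 to leave an open path for attack from the back. The forecaster assumed that the polar medium would help the emerging ion pair. The forecaster judged that these effects would balance out in one definite barrier height, counted from the complex of the two partners. For the lengths, the forecaster reasoned that a weakened nitrogen would have to engage C1 closely at the transition state. It expected a clearly stretched C1-Br2 bond beside a clearly engaged N9-C1 bond. The forecaster pictured the transition state as central.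

Now leave the drawings and open the calculation. Begin with the bond to bromine. In the calculation the reactant end of the path has C1-Br2 measuring 2.01 Å at the reactant end of the path. The optimised saddle point has C1-Br2 measuring 2.46 Å at the transition state, and the forecast of 2.45 Å for C1-Br2 is 0.01 Å shorter than the calculated value and counts as a hit.

What about the bond that forms? The same structure has N9-C1 measuring 2.31 Å, and the forecast of 2.05 Å for N9-C1 is 0.26 Å shorter than the calculated value. Follow the path onward and you arrive at N9-C1 measuring 1.53 Å at the product end of the path.

Bond orders and charges come next, and by bond order is meant the Wiberg bond order in the IAO basis, by charge the IAO charge, at B3LYP-D3(BJ)/ma-def2-SVP (with p functions on hydrogen). At the saddle point you find an N9-C1 bond order of 0.26 at the transition state and a C1-Br2 bond order of 0.49. Set against the two ends of the path, N9-C1 has made 27% of its change in bond order, and C1-Br2 has made 48% of its change in bond order. What does that make of the structure as a whole? On average the two forming and breaking bonds stand at 37% of their change in bond order, with a synchronicity of 0.73 at the transition state. Where on the path, then, does this saddle point stand? The blind forecast that the transition state would be central does not hold: the transition state is early. Along the path the bonds change in one stage.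

Now follow the charge, atom by atom. You start from N9 with a charge of -0.22 e at the reactant end of the path and reach N9 with a charge of -0.13 e at the transition state. The reacting carbon goes from C1 with a charge of -0.25 e at the reactant end of the path to C1 with a charge of -0.14 e at the transition state. The departing bromine goes from Br2 with a charge of -0.13 e at the reactant end of the path to Br2 with a charge of -0.55 e at the transition state. Counted over whole molecules, partner A has given up 0.27 e of charge at the transition state, and partner B has taken up 0.27 e of charge at the transition state.

Energies remain, and one convention covers them: barriers are counted from the complex of the two partners; unless something else is named they are given in electronic energy with zero-point energy, in a conductor-like polarizable continuum model of acetonitrile, at ωB97M-V/def2-TZVP//B3LYP-D3(BJ)/ma-def2-SVP (with p functions on hydrogen); the geometries were optimised in that medium too. Which pair of frontier orbitals lies closer? The gap from the HOMO of partner A to the LUMO of partner B at B3LYP-D3(BJ)/ma-def2-SVP (with p functions on hydrogen), 4.7 eV, is smaller than the gap from the HOMO of partner B to the LUMO of partner A at B3LYP-D3(BJ)/ma-def2-SVP (with p functions on hydrogen), 6.7 eV. What does each partner pay to take on its shape at the saddle point? The electronic distortion energy of partner B at B3LYP-D3(BJ)/ma-def2-SVP (with p functions on hydrogen) in a conductor-like polarizable continuum model of acetonitrile, 15.1 kcal/mol, is larger than that of partner A, 0.2 kcal/mol. The contact between the two brings an electronic interaction energy of -12.4 kcal/mol between the two distorted partners at the transition state at B3LYP-D3(BJ)/ma-def2-SVP (with p functions on hydrogen) in a conductor-like polarizable continuum model of acetonitrile. Seen from end to end, the step comes with a -19.9 kcal/mol reaction energy in electronic energy with zero-point energy between the minima at the two ends of the path at ωB97M-V/def2-TZVP//B3LYP-D3(BJ)/ma-def2-SVP (with p functions on hydrogen) in a conductor-like polarizable continuum model of acetonitrile.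

And the climb itself, the question you began with? The calculation arrives at a barrier in electronic energy with zero-point energy above the complex of the two partners at ωB97M-V/def2-TZVP//B3LYP-D3(BJ)/ma-def2-SVP (with p functions on hydrogen) in a conductor-like polarizable continuum model of acetonitrile that comes to 14.2 kcal/mol. The blind forecast of 19.0 kcal/mol for the barrier in electronic energy with zero-point energy above the complex of the two partners at ωB97M-V/def2-TZVP//B3LYP-D3(BJ)/ma-def2-SVP (with p functions on hydrogen) in a conductor-like polarizable continuum model of acetonitrile lies 4.8 kcal/mol over the calculated value.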